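Which groups sit on the reacting atoms of this step, `CC[C:2]1=[CH:3][CH:8]=[CH:1]C1.N#C[C:9]#[C:5]C#N>>CC[C@@:2]12C[C@@H:1]([CH:8]=[CH:3]1)[C:5](C#N)=[C:9]2C#N`? An ethyl group stands on C2, a hydrogen on C1, and one cyano group on each of C9 and C5.

As drawn, from left to right, this step is a Diels-Alder reaction with an alkyne as the dienophile.

What are the two molecules on the left? `CC[C:2]1=[CH:3][CH:8]=[CH:1]C1` is a cyclopentadiene with one ethyl substituent; C2-C3 and C8-C1 are its two ring double bonds, and C3-C8 is the single bond between them. The two ends of this diene, C2 and C1, differ as drawn. `N#C[C:9]#[C:5]C#N` is dicyanoacetylene, and C9-C5 is its central triple bond, with two ends that are alike as drawn.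

What stands on the right? `CC[C@:2]12[CH:3]=[CH:8][C@H:1](C1)[C:5](C#N)=[C:9]2C#N` is one bicyclic molecule, in which the methylene group of the former five-membered ring forms a one-carbon bridge between C1 and C2. C2 is now a quaternary carbon, and both C1 and C2 are stereocentres as drawn.

Which bonds are new, and which are gone? Two bonds form, C2-C9 and C1-C5, and none breaks outright. C2-C3 drops to a single bond, and so does C8-C1. C3-C8 rises to a double bond. C9-C5 drops from a triple to a double bond. The new six-membered carbon ring runs through C1, C8, C3, C2, C9 and C5.

Both reaction energies are differences between the separate, relaxed molecules of the two sides, product side less reactant side; energies, geometries and harmonic frequencies alike come from B3LYP-D3(BJ)/def2-SVP, gas phase; in this class two molecules become one; free energies are for ideal gases at 298.15 K, each species at 1 atm.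

For this step the calculation gives a reaction energy of -40.6 kcal/mol in electronic energy and of -24.2 kcal/mol in free energy: its correction is +16.4 kcal/mol.

By itself the entropy term is +13.6 kcal/mol: of two molecules' translation and rotation only one molecule's is left in the product; zero-point energy and thermal enthalpy make up the other +2.8 kcal/mol of the correction.

Leaving the class aside and counting all 22,021 computed steps in which two molecules become one, none larger than 28 non-hydrogen atoms, the median of the corrections is +18.1 kcal/mol and four in five fall between +16.1 kcal/mol and +19.7 kcal/mol; for a similar step of a class not counted here: add 18.1 kcal/mol to its electronic reaction energy; margin 2.0 kcal/mol. That margin comes from the classes counted, most of them cycloadditions, and does not hold for every class: many steps that join two molecules add only about 15 kcal/mol.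

For the 121 steps counted in this class alone the correction has a median of +16.6 kcal/mol and spans +15.6 kcal/mol to +19.0 kcal/mol in four cases of five; the step told here stands inside that range.

On a further step of the class the estimate of the reaction energy in free energy is its electronic reaction energy plus 16.6 kcal/mol, give or take 2.4 kcal/mol, that range's farthest reach from its median; what the margin covers is the correction's spread, not the error of a reaction energy.

Here the rule by the count of molecules yields -22.5 kcal/mol and the calculation -24.2 kcal/mol: a gap of 1.7 kcal/mol, inside that rule's margin of 2.0 kcal/mol.

With the class known, -40.6 kcal/mol plus 16.6 kcal/mol comes to -24.0 kcal/mol, which leaves 0.2 kcal/mol to the computed -24.2 kcal/mol, inside the class's margin of 2.4 kcal/mol; on this step the class's rule is the closer of the two.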